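`CC[C@@H](C)[c:5]1[n:1][s:4][c:6](=O)[o:2]1`

The five ring atoms of the reactant are joined in the sequence C5, N1, S4, C6, O2, and O2 closes the ring back to C5. C5 bears a secondary butyl group, whose attachment carbon is a stereocentre holding a methyl group, an ethyl group and a hydrogen. C6 bears an exocyclic carbonyl oxygen and has S4 and O2 as its ring neighbours. N1 has C5 and S4 as its ring neighbours. The step is drawn as `CC[C@@H](C)[c:5]1[n:1][s:4][c:6](=O)[o:2]1>>CC[C@@H](C)[C:5]#[N+:1][S-:4].O=[C:6]=[O:2]`. The step drawn here, read from left to right, is a loss of carbon dioxide from a 1,3,4-oxathiazol-2-one to a nitrile sulfide. As drawn, two bonds break, C5-O2 and S4-C6. C6-O2 rises to a double bond. On the right-hand side, O2, C6 and the carbonyl oxygen make up one molecule. C5, N1 and S4 make up the other, which keeps the secondary butyl group on C5. That molecule has a triple bond drawn at C5-N1, a formal positive charge on N1 and a formal negative charge on S4.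

How high is the saddle point between these two sides? What energy separates the sides themselves? How far do these numbers differ from level to level for this one saddle point?

The saddle point and the minima on both sides were optimised at B3LYP-D3(BJ)/def2-SVP, and every other level here is a single point on those geometries. In what follows, unless something else is named, an energy here is an electronic energy at B3LYP-D3(BJ)/def2-SVP in the gas phase, and a barrier is counted from the reactant at its lowest located minimum. For the step itself, the calculation arrives at a barrier of 32.8 kcal/mol in electronic energy above the reactant at its lowest located minimum at B3LYP-D3(BJ)/def2-SVP in the gas phase. Between the two sides stands a reaction energy in electronic energy between the separate, relaxed molecules of the two sides at B3LYP-D3(BJ)/def2-SVP in the gas phase that comes to 15.7 kcal/mol.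

The single points begin with M06-2X/6-31G(d). Here the saddle point stands at a barrier of 39.4 kcal/mol in electronic energy above the reactant at its lowest located minimum at M06-2X/6-31G(d)//B3LYP-D3(BJ)/def2-SVP in the gas phase. The two sides are separated by a reaction energy in electronic energy between the separate, relaxed molecules of the two sides at M06-2X/6-31G(d)//B3LYP-D3(BJ)/def2-SVP in the gas phase that comes to 19.7 kcal/mol. Going from B3LYP-D3(BJ)/def2-SVP to M06-2X/6-31G(d)//B3LYP-D3(BJ)/def2-SVP, in electronic energy in the gas phase, raises the barrier, counted from the reactant at its lowest located minimum, by 6.6 kcal/mol.

Next comes M06-2X/def2-TZVP, which changes the basis set and keeps the name of the functional. The saddle point now stands at a barrier of 38.2 kcal/mol in electronic energy above the reactant at its lowest located minimum at M06-2X/def2-TZVP//B3LYP-D3(BJ)/def2-SVP in the gas phase. For the two sides there is a reaction energy in electronic energy between the separate, relaxed molecules of the two sides at M06-2X/def2-TZVP//B3LYP-D3(BJ)/def2-SVP in the gas phase that comes to 17.1 kcal/mol. Going from B3LYP-D3(BJ)/def2-SVP to M06-2X/def2-TZVP//B3LYP-D3(BJ)/def2-SVP, in electronic energy in the gas phase, raises the barrier, counted from the reactant at its lowest located minimum, by 5.4 kcal/mol.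

Then ωB97M-V/def2-TZVP retains that basis set under another functional. On those geometries the saddle point stands at a barrier of 39.1 kcal/mol in electronic energy above the reactant at its lowest located minimum at ωB97M-V/def2-TZVP//B3LYP-D3(BJ)/def2-SVP in the gas phase. The two sides are separated by a reaction energy in electronic energy between the separate, relaxed molecules of the two sides at ωB97M-V/def2-TZVP//B3LYP-D3(BJ)/def2-SVP in the gas phase that comes to 21.5 kcal/mol. Going from B3LYP-D3(BJ)/def2-SVP to ωB97M-V/def2-TZVP//B3LYP-D3(BJ)/def2-SVP, in electronic energy in the gas phase, raises the barrier, counted from the reactant at its lowest located minimum, by 6.3 kcal/mol.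

The remaining level, ωB97X-D/6-311+G(d,p), brings another functional and another basis set. On the same geometries the saddle point stands at a barrier of 36.1 kcal/mol in electronic energy above the reactant at its lowest located minimum at ωB97X-D/6-311+G(d,p)//B3LYP-D3(BJ)/def2-SVP in the gas phase. For the two sides there is a reaction energy in electronic energy between the separate, relaxed molecules of the two sides at ωB97X-D/6-311+G(d,p)//B3LYP-D3(BJ)/def2-SVP in the gas phase that comes to 14.8 kcal/mol. Going from B3LYP-D3(BJ)/def2-SVP to ωB97X-D/6-311+G(d,p)//B3LYP-D3(BJ)/def2-SVP, in electronic energy in the gas phase, raises the barrier, counted from the reactant at its lowest located minimum, by 3.3 kcal/mol.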